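`F[C:3]([CH:7]=[CH2:9])=[CH2:6].C[C:4](c1ncco1)=[S:2]`

Two bonds have to be made, C6-C4 and C9-S2, in the step `F[C:3]([CH:7]=[CH2:9])=[CH2:6].C[C:4](c1ncco1)=[S:2]>>C[C@:4]1(c2ncco2)[CH2:6][C:3](F)=[CH:7][CH2:9][S:2]1`. C4-S2 drops to a single bond. C6-C3 drops to a single bond, C7-C9 drops to a single bond, and C3-C7 rises to a double bond. C3 keeps its fluorine, C4 keeps its methyl group and its oxazole ring, and a ring of six atoms closes through S2, C4, C6, C3, C7 and C9.

The step drawn here, read from left to right, is a hetero-Diels-Alder reaction of a diene with a thiocarbonyl compound.

At the saddle point the reacting atoms form a ring of six atoms, and the transition state is endo. How high does that saddle point stand, and how many numbers can be called its barrier? Which of them change when the kind of energy, the level or the medium is exchanged?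

The level is ωB97M-V/def2-TZVP//B3LYP-D3(BJ)/def2-SVP in the gas phase, the energies are given in electronic energy and a barrier is counted from the separated molecules, unless something else is named. On that footing, the calculation arrives at a barrier that comes to 11.5 kcal/mol in electronic energy above the separated molecules at ωB97M-V/def2-TZVP//B3LYP-D3(BJ)/def2-SVP in the gas phase.

What does the barrier become once the molecules vibrate? Zero-point energy is the vibrational energy that a molecule retains even in its lowest vibrational state. Including it yields a barrier that comes to 12.7 kcal/mol in electronic energy with zero-point energy above the separated molecules at ωB97M-V/def2-TZVP//B3LYP-D3(BJ)/def2-SVP in the gas phase. With enthalpy the saddle point has a barrier that comes to 12.1 kcal/mol in enthalpy above the separated molecules at ωB97M-V/def2-TZVP//B3LYP-D3(BJ)/def2-SVP in the gas phase.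

And free energy? Here two choices remain open, the treatment of the low modes and the standard state. The plain harmonic treatment gives a barrier that comes to 26.0 kcal/mol in free energy (harmonic, 1 atm) above the separated molecules at ωB97M-V/def2-TZVP//B3LYP-D3(BJ)/def2-SVP in the gas phase. The other treatment of the low modes gives a barrier that comes to 26.7 kcal/mol in free energy (low modes after Grimme, 1 atm) above the separated molecules at ωB97M-V/def2-TZVP//B3LYP-D3(BJ)/def2-SVP in the gas phase.

How much hangs on the standard state? Changing it turns the harmonic value into a barrier that comes to 24.1 kcal/mol in free energy (harmonic, 1 M) above the separated molecules at ωB97M-V/def2-TZVP//B3LYP-D3(BJ)/def2-SVP in the gas phase. The same change, applied to the other treatment, yields a barrier that comes to 24.8 kcal/mol in free energy (low modes after Grimme, 1 M) above the separated molecules at ωB97M-V/def2-TZVP//B3LYP-D3(BJ)/def2-SVP in the gas phase.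

What if the geometries stay as they are and the electronic level alone is exchanged? In the calculation, on the geometries optimised at B3LYP-D3(BJ)/def2-SVP, the saddle point's and those of the minima on both sides, the barrier in electronic energy above the separated molecules in the gas phase comes to 5.8 kcal/mol at B3LYP-D3(BJ)/def2-SVP, 12.0 kcal/mol at ωB97X-D/6-311+G(d,p), 10.2 kcal/mol at ωB97X-D/def2-SVP, 13.6 kcal/mol at ωB97X-D/def2-TZVP and 11.5 kcal/mol at ωB97M-V/def2-TZVP. Against the level of the geometry itself, going from B3LYP-D3(BJ)/def2-SVP to ωB97X-D/def2-SVP//B3LYP-D3(BJ)/def2-SVP, in electronic energy in the gas phase, raises the barrier, counted from the separated molecules, by 4.4 kcal/mol. Next, going from B3LYP-D3(BJ)/def2-SVP to ωB97X-D/6-311+G(d,p)//B3LYP-D3(BJ)/def2-SVP, in electronic energy in the gas phase, raises the barrier, counted from the separated molecules, by 6.2 kcal/mol. Last in this series, going from B3LYP-D3(BJ)/def2-SVP to ωB97X-D/def2-TZVP//B3LYP-D3(BJ)/def2-SVP, in electronic energy in the gas phase, raises the barrier, counted from the separated molecules, by 7.8 kcal/mol.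

And the medium? Four continuum treatments take up that question. For the first, the barrier, counted from the separated molecules, moves by 0.2 kcal/mol on the way from the gas phase into a conductor-like polarizable continuum model of acetonitrile, at B3LYP-D3(BJ)/def2-SVP, in electronic energy: the two values count as about the same. For the second, the barrier, counted from the separated molecules, moves by 0.3 kcal/mol on the way from the gas phase into the SMD (solvation model based on density) continuum model of acetonitrile, at B3LYP-D3(BJ)/def2-SVP, in electronic energy: the two values count as about the same. For the third, the barrier, counted from the separated molecules, moves by 0.1 kcal/mol on the way from the gas phase into a conductor-like polarizable continuum model of toluene, at B3LYP-D3(BJ)/def2-SVP, in electronic energy: the two values count as about the same. For the fourth, the barrier, counted from the separated molecules, moves by 0.4 kcal/mol on the way from the gas phase into the SMD (solvation model based on density) continuum model of toluene, at B3LYP-D3(BJ)/def2-SVP, in electronic energy: the two values count as about the same.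

Where does the step lead in the end?

The path has a reaction energy of -27.0 kcal/mol in electronic energy between the minima at the two ends of the path at B3LYP-D3(BJ)/def2-SVP in the gas phase. The step has a reaction energy of -33.0 kcal/mol in electronic energy between the minima at the two ends of the path at ωB97M-V/def2-TZVP//B3LYP-D3(BJ)/def2-SVP in the gas phase.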